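One pair of molecules, two ways to meet. I start from the dipole `[CH2:6]=[NH+:4][CH2-:7]` and the alkene `C[C:9](C1CCC1)=[CH2:3]`, and both paths start from this pair. The exo path is drawn as `[CH2:6]=[NH+:4][CH2-:7].C[C:9](C1CCC1)=[CH2:3]>>C[C@@:9]1(C2CCC2)[CH2:7][NH:4][CH2:6][CH2:3]1`. The endo path is drawn as `[CH2:6]=[NH+:4][CH2-:7].C[C:9](C1CCC1)=[CH2:3]>>C[C@:9]1(C2CCC2)[CH2:7][NH:4][CH2:6][CH2:3]1`. The labels are the same in the two drawings, so I can read the atoms once.

In the dipole, N4 carries the plus charge and C7 the minus charge. C6 is double-bonded to N4, and C7 is joined to N4 by a single bond. In the alkene, C3 is a methylene end. C9 carries a methyl group and a cyclobutyl ring.

Now the new connections. C6 bonds to C3. C7 bonds to C9. Two bonds form on either path, and the atoms C6, N4, C7, C9 and C3 close a ring of five. C6-N4 drops to a single bond. C3-C9 drops to a single bond.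

So the bonds give me no fork. The fork lies in the name: exo or endo, with the methyl group as the reference. The product side does not show it. I write `C[C@:9]1(C2CCC2)[CH2:3][CH2:6][NH:4][CH2:7]1` for exo and `C[C@@:9]1(C2CCC2)[CH2:3][CH2:6][NH:4][CH2:7]1` for endo. I compare the two drawings. They have the same ring and the same groups. The mark at C9 is what differs, but the hand drawn is arbitrary: these are mirror images, and each path gives both.

That leaves me with open questions. How long are the new bonds at each transition state? Does one new bond run ahead of the other? How high is each barrier? How do the two products compare in energy?

I take the exo path now. C6-C3 at the exo transition state, 2.49 Å, and C7-C9, 2.48 Å, are about the same. Lengths alone are not enough for me, and I want a measure of progress: bond orders are Wiberg bond orders in the IAO basis, at B3LYP-D3(BJ)/def2-SVP. Does one of the two new bonds have the lead here? C6-C3 and C7-C9 are about equally far along at the exo transition state.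

I turn to the endo path and ask the same things. C6-C3 at the endo transition state, 2.49 Å, and C7-C9, 2.48 Å, are about the same. And the progress of its two new bonds? At the endo transition state, C6-C3 and C7-C9 are about equally far along.

Next I need heights, and I fix the convention for them: here the level is ωB97M-V/def2-TZVP//B3LYP-D3(BJ)/def2-SVP in the gas phase, energies are told in electronic energy and a barrier is measured from the separated molecules, save where something else is named. I set the two saddle points side by side. The barrier in electronic energy above the separated molecules at ωB97M-V/def2-TZVP//B3LYP-D3(BJ)/def2-SVP in the gas phase on the exo path, 2.3 kcal/mol, and that on the endo path, 3.0 kcal/mol, are about the same. I want the gap as one number. The barrier in electronic energy above the separated molecules at ωB97M-V/def2-TZVP//B3LYP-D3(BJ)/def2-SVP in the gas phase of the endo path and that of the exo path lie 0.7 kcal/mol apart, which counts as about the same. Does either path stand clear of the other? The exo path and the endo path lie too close to name a winner.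

Now I look for what sets the two transition states apart, one question at a time. Where on the path do they sit? The transition state is early in both paths. What about their geometry and bond progress, compared directly? The two paths are about the same in the C6-C3 distance, the C7-C9 distance, the mean share of their change in bond order that the two forming bonds have made and the synchronicity, all at the transition state.

I go on to the two products, with their different marks at C9. The reaction energy in electronic energy between the separate, relaxed molecules of the two sides at ωB97M-V/def2-TZVP//B3LYP-D3(BJ)/def2-SVP in the gas phase on the exo path, -70.8 kcal/mol, and that on the endo path, -70.9 kcal/mol, are about the same. The small gap between these mirror images can only come from the conformers computed.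

One question remains for me: how does the gap look at the level of the geometries? The barrier in electronic energy above the separated molecules at B3LYP-D3(BJ)/def2-SVP in the gas phase on the exo path, -0.4 kcal/mol, and that on the endo path, 0.4 kcal/mol, are about the same.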